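In `C=[C:8](OC(=O)O)[CH2:5][OH:7]` the reacting carbon C8 is one end of a terminal carbon-carbon double bond; it also carries the oxygen of a carbonic acid monoester group and the hydroxymethyl carbon C5. C5 in turn bears the hydroxyl oxygen O7, the hydrogen H5 and a further hydrogen. The products are `[H]/[O+:7]=[C-:5]/[H]` and `C=[CH:8]OC(=O)O`, and the whole step is `C=[C:8](OC(=O)O)[CH2:5][OH:7]>>[H]/[O+:7]=[C-:5]/[H].C=[CH:8]OC(=O)O`. Reading the two sides against each other, C5-C8 breaks, C5-H5 breaks and C8-H5 forms. The hydrogen H5 thus passes from C5 to the neighbouring C8 while the one-carbon fragment departs, and C8 ends as an ordinary vinyl carbon of the remaining ester. The fragment is drawn with a formal negative charge on C5 and a formal positive charge on O7, and C5-O7 gains double-bond character. At the saddle point C5, H5 and C8 make up a three-membered ring of reacting atoms, with the bond to O7 lying outside it.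

The saddle point and the minima on both sides of it were optimised at B3LYP-D3(BJ)/def2-SVP; every other level enters as a single point on those structures. Two questions are then open. How high is the barrier to this fragmentation at each level, and how does the energy of the step compare between them? On conventions, unless something else is named, an energy here is an electronic energy at B3LYP-D3(BJ)/def2-SVP in the gas phase, and a barrier is counted from the minimum at the reactant end of the path.

For the climb to the saddle point, the barrier in electronic energy above the minimum at the reactant end of the path in the gas phase, always with the saddle point and the minima on both sides as optimised at B3LYP-D3(BJ)/def2-SVP, comes to 82.4 kcal/mol at B3LYP-D3(BJ)/def2-SVP, 81.6 kcal/mol at B3LYP/def2-SVP, 91.5 kcal/mol at M06-2X/def2-TZVP and 89.8 kcal/mol at ωB97M-V/def2-TZVP.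

The energy of the step is the next quantity. At the level of the geometries the products' end of the path corresponds to a 61.0 kcal/mol reaction energy in electronic energy between the minima at the two ends of the path at B3LYP-D3(BJ)/def2-SVP in the gas phase. The first set of single points yields a 59.1 kcal/mol reaction energy in electronic energy between the minima at the two ends of the path at B3LYP/def2-SVP//B3LYP-D3(BJ)/def2-SVP in the gas phase. The next level in the series returns a 63.4 kcal/mol reaction energy in electronic energy between the minima at the two ends of the path at M06-2X/def2-TZVP//B3LYP-D3(BJ)/def2-SVP in the gas phase. The remaining one has a 61.0 kcal/mol reaction energy in electronic energy between the minima at the two ends of the path at ωB97M-V/def2-TZVP//B3LYP-D3(BJ)/def2-SVP in the gas phase.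

The shifts of the barrier against the level of the geometries come in the same sequence. To begin with, going from B3LYP-D3(BJ)/def2-SVP to B3LYP/def2-SVP//B3LYP-D3(BJ)/def2-SVP, in electronic energy in the gas phase, moves the barrier, counted from the minimum at the reactant end of the path, by 0.7 kcal/mol, which counts as about the same. Next, going from B3LYP-D3(BJ)/def2-SVP to M06-2X/def2-TZVP//B3LYP-D3(BJ)/def2-SVP, in electronic energy in the gas phase, raises the barrier, counted from the minimum at the reactant end of the path, by 9.2 kcal/mol. Finally, going from B3LYP-D3(BJ)/def2-SVP to ωB97M-V/def2-TZVP//B3LYP-D3(BJ)/def2-SVP, in electronic energy in the gas phase, raises the barrier, counted from the minimum at the reactant end of the path, by 7.4 kcal/mol.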